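Which groups sit on the atoms that react? One partner is the same in all four members, the azide `Cc1ccc([N:9]=[N+:4]=[N-:1])cc1`. It is a benzene ring with a methyl group at one position and, opposite to it, a chain of three nitrogens. N9 is the nitrogen bonded to the ring, N4 stands in the middle, and N1 is the free end of the chain. The other partner is an alkene, drawn here for the nitro member as `C/[CH:6]=[CH:8]\[N+](=O)[O-]`. Its two double-bonded carbons each bear one hydrogen. C6 carries a methyl group in every member, and C8 carries the group that varies.

Which bonds change? The nitro member, drawn whole, is `Cc1ccc([N:9]=[N+:4]=[N-:1])cc1.C/[CH:6]=[CH:8]\[N+](=O)[O-]>>Cc1ccc([N:9]2[N:4]=[N:1][C@H:6](C)[C@@H:8]2[N+](=O)[O-])cc1`. Two bonds form, N9-C8 and N1-C6, and the same two form in all four members. The azide chain adds across the carbon-carbon double bond. N9-N4 drops to a single bond, and C8-C6 drops to a single bond as well. The product of this member is `Cc1ccc([N:9]2[N:4]=[N:1][C@H:6](C)[C@@H:8]2[N+](=O)[O-])cc1`, with a five-membered ring of three nitrogens and two carbons. The methyl group stays on C6 and the varied group stays on C8. At the transition state of each member, the reacting atoms form a ring of five atoms.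

What differs between the members? Only the group on C8. The nitro member bears a nitrogen there, with its two oxygens. The cyanomethyl member has the alkene `C/[CH:6]=[CH:8]\CC#N`: a methylene carbon stands on C8, and the cyano group sits on that carbon. The trifluoromethoxy member has `C/[CH:6]=[CH:8]\OC(F)(F)F`: an oxygen stands on C8, joined by a single bond to a carbon with three fluorines. The formyl member has `C/[CH:6]=[CH:8]\C=O`: the carbon of a carbon-oxygen double bond stands on C8. As drawn, the members fall into two pairs. In the nitro and formyl members, the atom on C8 bears a double bond to oxygen, right beside the double bond C8-C6. In the cyanomethyl and trifluoromethoxy members, the atom on C8 has single bonds only.

What order of barriers would one expect from these drawings? The forecaster reasoned that the group on C8 would set the ranking through its effect on the frontier orbitals of the alkene. It mistook N1 for the nucleophilic end of the azide and N9 for the electrophilic end, when in fact the substituted nitrogen N9 is the nucleophilic end and N1 the electrophilic one. From that mistaken premise, the forecaster judged that the drawn orientation would suit an acceptor on C8. The nitro group should be the strongest acceptor of the four and should give the lowest barrier. The formyl group should act the same way somewhat less strongly and come next. The cyano group was expected to act only inductively through the saturated carbon. The forecaster thought that the cyanomethyl alkene would have a high barrier. The trifluoromethoxy group was expected to be a weakened pi donor that, on the same mistaken view of the azide, would prefer the opposite orientation. Forced into the drawn one, it should have the highest barrier of the four.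

How high are the barriers? In what comes next, here the level is ωB97M-V/def2-TZVP//B3LYP-D3(BJ)/def2-SVP in the gas phase, energies are told in electronic energy and a barrier is measured from the separated molecules, save where something else is named. The blind forecast that the barriers would rise in the order the nitro member, the formyl member, the cyanomethyl member and the trifluoromethoxy member holds as far as the calculation tells them apart: in rising order of the barrier in electronic energy above the separated molecules at ωB97M-V/def2-TZVP//B3LYP-D3(BJ)/def2-SVP in the gas phase: the nitro member, 18.1 kcal/mol, and the formyl member, 18.6 kcal/mol, and the cyanomethyl member, 19.1 kcal/mol, about the same; the trifluoromethoxy member, 20.9 kcal/mol. Between them the members show a range of 2.8 kcal/mol between the lowest and the highest value of the barrier in electronic energy above the separated molecules at ωB97M-V/def2-TZVP//B3LYP-D3(BJ)/def2-SVP in the gas phase in the series.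

Does the reaction energy change from member to member as well? In rising order of the reaction energy in electronic energy between the separate, relaxed molecules of the two sides at ωB97M-V/def2-TZVP//B3LYP-D3(BJ)/def2-SVP in the gas phase: the nitro member, -33.8 kcal/mol, and the trifluoromethoxy member, -33.1 kcal/mol, about the same; the cyanomethyl member, -31.9 kcal/mol; the formyl member, -28.6 kcal/mol.

Now the transition states themselves. Charges are IAO charges and bond orders are Wiberg bond orders in the IAO basis, at B3LYP-D3(BJ)/def2-SVP. How far along the path do they stand? The transition state is early in all four members.

How long is N1-C6 at that point? In rising order of the length of N1-C6 at the transition state: the formyl member, 1.98 Å, and the nitro member, 1.98 Å, about the same; the trifluoromethoxy member, 2.07 Å, and the cyanomethyl member, 2.08 Å, about the same.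

And N9-C8? The optimised structures have an N9-C8 distance of 2.17 Å at the transition state of the nitro member and an N9-C8 distance of 2.20 Å at the transition state of the formyl member. The other pair comes with an N9-C8 distance of 2.18 Å at the transition state of the cyanomethyl member and an N9-C8 distance of 2.18 Å at the transition state of the trifluoromethoxy member. Within one member the two new bonds can be set side by side: at the transition state of the nitro member, N9-C8 is less advanced than N1-C6, and at the transition state of the formyl member, N1-C6 is further along than N9-C8.

What charge does C8 carry, the atom that bears the varied group? In rising order of the charge on C8 at the transition state: the formyl member, -0.16 e; the cyanomethyl member, -0.10 e, and the nitro member, -0.10 e, about the same; the trifluoromethoxy member, 0.06 e.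

What of its neighbour C6, the carbon with the methyl group? In rising order of the charge on C6 at the transition state: the trifluoromethoxy member, -0.14 e, and the cyanomethyl member, -0.12 e, about the same; the formyl member, -0.09 e, and the nitro member, -0.09 e, about the same.

And what of N9, the nitrogen that reaches for C8? In rising order of the charge on N9 at the transition state: the cyanomethyl member, -0.19 e, and the trifluoromethoxy member, -0.19 e, about the same; the formyl member, -0.16 e, and the nitro member, -0.16 e, about the same.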